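Here is what stands on the board, and we read it slowly: `c1csc([C:2]#[N+:7][O-:6])c1.COC(=O)[C:1](Cl)=[CH2:5]>>COC(=O)[C@:1]1(Cl)[O:6][N:7]=[C:2](c2cccs2)[CH2:5]1`. We take the left-hand molecule to begin with. C2 carries a thiophene ring, and on its other side it is bonded to N7, which in turn carries O6. As drawn, N7 has a formal positive charge and O6 a formal negative one. Now we turn to the right-hand molecule. C1 carries two groups, a chlorine atom and the methyl ester, and C5 is a methylene end joined to C1 by a double bond. The two ends of that double bond look different on the board: all the substituents stand on C1, and C5 holds two hydrogens.

As drawn, from left to right, this step is a 1,3-dipolar cycloaddition of a nitrile oxide to an alkene.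

Now we mark the bonds. Two bonds form: C2-C5 joins the carbon bearing the thiophene ring to the methylene end, and O6-C1 joins the oxygen to the carbon bearing the chlorine atom and the ester group. C5-C1 drops to a single bond. C2-N7 is drawn triple on the left and double on the right. The product as drawn holds a five-membered ring. Walking round it, we meet C1, O6, N7, C2 and C5.

We fix our terms here. Unless something else is named, an energy here is an electronic energy at B3LYP-D3(BJ)/def2-SVP in the gas phase and a barrier is counted from the complex of the two partners. Bond orders are Wiberg bond orders in the IAO basis and charges are IAO charges.

We have two new bonds to watch and a saddle point to find. Where does the transition state lie? The transition state lies at 28% of the stretch of the path in which the bonds change. How far have the bond changes come there? Judged by how far the bond changes have come at the transition state, 25% on average (under 40% early, over 60% late), the transition state is early; the per cent of the stretch says where it lies on the way, which is another measure. We put our fingers on C2-C5 and O6-C1 at this saddle point. At 28% of the stretch of the path in which the bonds change, the electronic energy at B3LYP-D3(BJ)/def2-SVP in the gas phase is 15.1 kcal/mol above the complex of the two partners, with C2-C5 at 2.13 Å (bond order 0.34), O6-C1 at 2.46 Å (0.16). The climb to it comes out as a 15.1 kcal/mol barrier above the complex of the two partners, in electronic energy at B3LYP-D3(BJ)/def2-SVP in the gas phase. Beside it we write a 17.5 kcal/mol barrier above the complex of the two partners, in electronic energy at ωB97M-V/def2-TZVP//B3LYP-D3(BJ)/def2-SVP in the gas phase.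

Which of the two new bonds has come further at this saddle point? At the transition state, O6-C1 is less advanced than C2-C5. Do C2-C5 and O6-C1 change together or one after the other? Along the path C2-C5 changes before O6-C1. At what point of the stretch is each of them half changed? C2-C5 is half changed at 37% of the stretch of the path in which the bonds change, and O6-C1 is half changed at 65% of that stretch. Along the path the bonds change in one stage.

We walk on along the path and look again at the ring bonds C2-C5 and O6-C1. At 96% of the stretch of the path in which the bonds change, the electronic energy at B3LYP-D3(BJ)/def2-SVP in the gas phase is 27.4 kcal/mol below the complex of the two partners, with C2-C5 at 1.53 Å (bond order 0.98), O6-C1 at 1.56 Å (0.85). The point at 96% of that stretch is not the path's end: its energy stands 7.3 kcal/mol above the minimum at the product end of the path. The calculation gives a reaction energy that comes to -34.7 kcal/mol between the minima at the two ends of the path, in electronic energy at B3LYP-D3(BJ)/def2-SVP in the gas phase. This step's reaction energy is better taken from ωB97M-V/def2-TZVP, which on the same geometries gives -45.0 kcal/mol.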